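What could the forecaster see, and what not? It had the two drawn structures, the list of bonds that change, the level of theory and the medium. It had no length, no bond order and no energy from the calculation.

What do the structures show? The reactant is `[H]/[N:4]=[CH:7]/C(C)(C)[C:8](O)([OH:5])[CH2:2]C`. Its carbon C8 bears two hydroxyl groups and the ethyl group whose methylene carbon is C2. One carbon with two methyl groups stands between C8 and the imine carbon C7, which is doubly bonded to N4. The product is `CC(C)([C:8](O)=[O:5])[CH:7]([NH2:4])[CH2:2]C`, an amino acid in which the ethyl group sits on C7 and N4 bears two hydrogens.

Which bonds must change? C2-C8 breaks and C7-C2 forms. O5-H5 breaks and N4-H5 forms. C7-N4 drops to a single bond, and C8-O5 rises to a double bond. The reacting atoms C8, O5, H5, N4, C7 and C2 form a ring of six atoms at the transition state.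

How did the forecaster reason toward the barrier? The forecaster reasoned that a carbon bridging two carbons would overlap poorly with both, unlike a hydrogen with its spherical orbital. It thought that the carbon with the two methyl groups would make the six-membered ring uncomfortable. The forecaster argued that the proton transfer and the developing carbonyl group should assist the ethyl shift, but it expected the climb to stay costly for a gas-phase alkyl shift.

What did it expect of the geometry? The forecaster pictured C2-C8 as clearly stretched at the transition state. It expected H5 to stand about equally distant from O5 and N4, so that O5-H5 would be only moderately lengthened. The forecaster judged that the energy released should pull the transition state one way and the difficulty of moving carbon the other, so it expected a central one.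

What lengths does the calculation give? The saddle point shows 2.06 Å for C2-C8 and 1.74 Å for O5-H5 and 2.46 Å for C7-C2 and 1.05 Å for N4-H5 at the transition state.

How far has each bond changed there? In what follows, by bond order is meant the Wiberg bond order in the IAO basis, by charge the IAO charge, at B3LYP-D3(BJ)/def2-SVP on the data set's geometries. For the proton the calculation gives an O5-H5 bond order of 0.12 at the transition state and an N4-H5 bond order of 0.76. On the two bonds to H5: O5-H5 and N4-H5 are about equally far along at the transition state. For the ethyl carbon it gives a C2-C8 bond order of 0.49 at the transition state and a C7-C2 bond order of 0.22. On the shares of change: C2-C8 has made 49% of its change in bond order, and C7-C2 has made 23% of its change in bond order. Setting proton against carbon: N4-H5 is further along than C2-C8 at the transition state. Over the whole ring, on average the four forming and breaking bonds stand at 60% of their change in bond order at the transition state.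

Where does the charge sit? The calculation gives C2 with a charge of -0.41 e and C8 with a charge of 0.46 e.

How high is the barrier? A convention comes before the energies: unless something else is named, an energy here is an electronic energy at B3LYP-D3/TZVP in the gas phase, and a barrier is counted from the reactant as the data set optimised it on its own. The energies are the RGD1 data set's own, at B3LYP-D3/TZVP; the set assigned the saddle point to this reaction with a trained classifier and reports no path followed from it at a DFT level; bond orders and charges are ours, at B3LYP-D3(BJ)/def2-SVP on the data set's geometries. The data set lists this step in the opposite direction: the side told here as the reactant is the one that it lists as the product, and the barrier told here is counted from the data set's own energies of the saddle point and of that side. The calculation gives a barrier in electronic energy at B3LYP-D3/TZVP in the gas phase (above the reactant as the data set optimised it on its own) that comes to 50.0 kcal/mol. Between the two sides it gives a reaction energy of -23.1 kcal/mol in electronic energy at B3LYP-D3/TZVP in the gas phase (between the molecules of the two sides, each as the data set optimised it on its own). For the back reaction it gives a reverse barrier in electronic energy at B3LYP-D3/TZVP in the gas phase (above the product as the data set optimised it on its own) that comes to 73.0 kcal/mol.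

What became of the forecast, item by item? On the barrier: the blind forecast of 45.0 kcal/mol for the barrier in electronic energy at B3LYP-D3/TZVP in the gas phase (above the reactant as the data set optimised it on its own) was 5.0 kcal/mol too low. On the breaking carbon-carbon bond: the blind forecast of 2.15 Å for C2-C8 at the transition state was 0.09 Å too long, which counts as a hit. On the breaking bond to the proton: the forecast of 1.25 Å for O5-H5 was 0.49 Å too short. On the look of the transition state: the blind forecast that the transition state would be central holds: the saddle point is central.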